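Let us start with what sits on the reacting atoms. In `COC(=O)[c:6]1[n:9][n:3][cH:8][n:2][n:4]1`, C6 carries the ester group and C8 carries a single hydrogen. C6 has N4 and N9 as ring neighbours, and C8 has N2 and N3. In `C[C:5]#[C:11]Br`, C5 carries the methyl group, C11 carries the bromine, and those two carbons share the triple bond. Labelled, the step we are looking at is `COC(=O)[c:6]1[n:9][n:3][cH:8][n:2][n:4]1.C[C:5]#[C:11]Br>>COC(=O)[C@:6]12[N:9]=[N:3][C@H:8]([N:2]=[N:4]1)[C:11](Br)=[C:5]2C`.

As drawn, from left to right, this step is a Diels-Alder reaction of an azine with an alkyne.

Two bonds form, C6-C5 and C8-C11, and they tie C6 and C8 to the two carbons of the triple bond. In the drawn product, N9-N3 and N4-N2 are double bonds, and C5-C11 is a double bond carrying the methyl group and the bromine.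

What should we look for before any number? The forecaster reasoned that the ester group would lower the vacant orbitals of an electron-deficient ring. It reasoned that the filled orbital of the triple bond would donate into that ring. The forecaster judged the alkyne to be a mediocre donor and reasoned that the height of the barrier would rest on this. It expected C5 to be the more nucleophilic end, and it mistook C6 for the most electrophilic ring carbon, which is C8, across the ring from the ester group. The forecaster concluded that C6-C5 would lead and that C8-C11 would lag. It pictured a path that would run through one transition state with no intermediate. The transition state should lie early, since the new bonds would form over long distances.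

Now we turn to the calculation and walk the path from the reactant end. The level is B3LYP-D3(BJ)/def2-SVP in the gas phase, the energies are given in electronic energy and a barrier is counted from the complex of the two partners, unless something else is named. The bond orders are of Wiberg's kind, in the IAO basis.

How many stages does the path have? The blind forecast that the path would run in one stage holds: the path has a single stage.

We keep our eyes on C6-C5 and C8-C11. 4% of the way along the stretch of the path in which the bonds change, the electronic energy at B3LYP-D3(BJ)/def2-SVP in the gas phase lies 14.2 kcal/mol above the complex of the two partners; C6-C5 measures 2.71 Å (bond order 0.05), C8-C11 measures 2.57 Å (0.07).

Where along the way does the saddle stand? The transition state lies at 38% of the stretch of the path in which the bonds change. For the character of that point, the blind forecast that the transition state would be early holds: the two forming bonds have made 28% of their change in bond order at the transition state, on average: by that measure (under 40% early, over 60% late) it is early; where it lies on the way, in per cent of the stretch, is another measure.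

How high is that saddle? The calculation returns a 24.5 kcal/mol barrier above the complex of the two partners, in electronic energy at ωB97M-V/def2-TZVP//B3LYP-D3(BJ)/def2-SVP in the gas phase. Beside it stands a 21.9 kcal/mol barrier above the complex of the two partners, in electronic energy at B3LYP-D3(BJ)/def2-SVP in the gas phase. The blind forecast of 16.0 kcal/mol for the barrier in electronic energy above the complex of the two partners at B3LYP-D3(BJ)/def2-SVP in the gas phase was 5.9 kcal/mol too low.

Do C6-C5 and C8-C11 change together or one after the other? Bond by bond, C6-C5 has made half of its change by 62% of the stretch of the path in which the bonds change, and C8-C11 has made half of its change by 48% of that stretch. The blind forecast that C6-C5 would change before C8-C11 along the path has the numbers leaning against it: they put C8-C11 ahead, though not by enough on every measure for a firm call.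

Now the other side of the saddle, with our eyes on C6-C5 and C8-C11 again. 97% of the way along the stretch of the path in which the bonds change, the electronic energy at B3LYP-D3(BJ)/def2-SVP in the gas phase lies 22.0 kcal/mol below the complex of the two partners; C6-C5 measures 1.65 Å (bond order 0.90), C8-C11 measures 1.52 Å (0.99). At 97% of that stretch the path is not yet at its end: the energy there lies 12.9 kcal/mol above the minimum at the product end of the path. The step has a reaction energy of -34.9 kcal/mol between the minima at the two ends of the path, in electronic energy at B3LYP-D3(BJ)/def2-SVP in the gas phase.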